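Before any calculation, what stands on the reacting atoms? The azide `CS(=O)(=O)[N:5]=[N+:1]=[N-:7]` bears a methanesulfonyl group on N5, N1 is the middle nitrogen, and N7 at the end of the chain carries no substituent. The alkyne `FC(F)(F)OC[C:8]#[CH:3]` has a hydrogen on C3, and C8 carries the trifluoromethoxymethyl chain. Two bonds must form, and the alkyne can meet the azide in two orientations. The reaction `CS(=O)(=O)[N:5]=[N+:1]=[N-:7].FC(F)(F)OC[C:8]#[CH:3]>>CS(=O)(=O)[n:5]1[n:1][n:7][c:8](COC(F)(F)F)[cH:3]1` makes N5-C3 and N7-C8, and this path goes by the name substituted carbon at terminal nitrogen. The reaction `CS(=O)(=O)[N:5]=[N+:1]=[N-:7].FC(F)(F)OC[C:8]#[CH:3]>>CS(=O)(=O)[n:5]1[n:1][n:7][cH:3][c:8]1COC(F)(F)F` makes N5-C8 and N7-C3, and its name is substituted carbon at substituted nitrogen. Each product holds a five-membered ring of three nitrogens and two carbons.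

What could one say from these structures alone, with no energy in hand? The forecaster reasoned that the methanesulfonyl group would draw density out of the azide and make it the electron acceptor. It reasoned that the empty orbital of the azide would be concentrated on N7. The forecaster thought that the alkyl-type substituent would push density in the filled orbital of the alkyne toward C3. N7 should then pair with C3, and C8 would have to meet N5. The forecaster argued that the oxygen and trifluoromethyl group of the chain would withdraw density and flatten that preference. It judged that the contact between the side chain and the sulfonyl group on that pairing would be a small penalty. The forecaster thought that the other pairing would join the electron-rich end of the azide to the electron-rich end of the alkyne. The forecaster reasoned that these effects would partly cancel. The forecaster expected that the substituted carbon at substituted nitrogen path would win and that the gap would be small.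

Unless something else is named, barriers are counted from the separated molecules and given in electronic energy, in the gas phase, at ωB97M-V/def2-TZVP//B3LYP-D3(BJ)/def2-SVP. The blind forecast that the substituted carbon at substituted nitrogen path would have the lower barrier holds: the barrier in electronic energy above the separated molecules at ωB97M-V/def2-TZVP//B3LYP-D3(BJ)/def2-SVP in the gas phase on the substituted carbon at substituted nitrogen path, 17.1 kcal/mol, is lower than that on the substituted carbon at terminal nitrogen path, 19.5 kcal/mol. On the size of the gap, the blind forecast of 1.5 kcal/mol for the gap by which the substituted carbon at substituted nitrogen path would lie below the other, both barriers taken in electronic energy above the separated molecules at ωB97M-V/def2-TZVP//B3LYP-D3(BJ)/def2-SVP in the gas phase, came out 0.9 kcal/mol too small, which counts as a hit.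

What do the two saddle points look like? The bond orders are of Wiberg's kind, in the IAO basis, at B3LYP-D3(BJ)/def2-SVP. The first path shows lengths of 2.12 Å for N5-C3 and 2.23 Å for N7-C8 at the transition state of the substituted carbon at terminal nitrogen path. At that point N5-C3 has made 24% of its change in bond order, while N7-C8 has made 22% of its change in bond order. Is one new bond running ahead of the other there? At the transition state of the substituted carbon at terminal nitrogen path, N5-C3 and N7-C8 are about equally far along.

The second path has lengths of 2.18 Å for N5-C8 and 2.13 Å for N7-C3 at the transition state of the substituted carbon at substituted nitrogen path. There N5-C8 has made 21% of its change in bond order, while N7-C3 has made 25% of its change in bond order. The same question needs asking of this path. At the transition state of the substituted carbon at substituted nitrogen path, N7-C3 and N5-C8 are about equally far along. And where along the reaction does each saddle point stand? The transition state is early in both paths.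

Now the two paths side by side: the substituted carbon at substituted nitrogen path is favoured over the substituted carbon at terminal nitrogen path, of the paths computed. The barrier in electronic energy above the separated molecules at ωB97M-V/def2-TZVP//B3LYP-D3(BJ)/def2-SVP in the gas phase of the substituted carbon at substituted nitrogen path lies 2.4 kcal/mol below that of the substituted carbon at terminal nitrogen path.

How far does the gap hang on the method? The barrier in electronic energy above the separated molecules at B3LYP-D3(BJ)/def2-SVP in the gas phase on the substituted carbon at substituted nitrogen path, 8.9 kcal/mol, is lower than that on the substituted carbon at terminal nitrogen path, 13.0 kcal/mol.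

And what of the two products at the end of each path? The reaction energy in electronic energy between the separate, relaxed molecules of the two sides at ωB97M-V/def2-TZVP//B3LYP-D3(BJ)/def2-SVP in the gas phase on the substituted carbon at terminal nitrogen path, -68.1 kcal/mol, is lower than that on the substituted carbon at substituted nitrogen path, -67.0 kcal/mol.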